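Let us put on the board what the forecaster could see, and what stayed hidden. It saw the drawn structures, the list of bonds that change, the method and the medium. It saw no number from any calculation. The reactant is `[H]/N=C\CCC(=O)O`, an open chain with an imine carbon at one side and a carboxylic acid group at the other. With labels on the reacting atoms we write it as `[H]/N=[CH:3]\[CH2:2]C[C:4](=O)[OH:6]`. The products are two molecules, `O=[C:4]1C[CH2:2]1` and `[H]/N=[CH:3]\[OH:6]`.

We read the bond changes off the drawings. C2-C4 forms, and that gives the ring of three carbons in the ketone product. C3-O6 forms, and that puts the hydroxyl group on the imine carbon. C2-C3 breaks. C4-O6 breaks. The four reacting atoms, C2, C3, O6 and C4, make a ring of four atoms at the transition state.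

Now the forecaster's reasoning, kept brief. The forecaster pictured an exchange of two single bonds around a four-atom ring with no help from a suitable pi system. It reasoned that such an arrangement should be intrinsically costly. The forecaster thought that the imine nitrogen would offer no assistance to the incoming oxygen. It expected the three-membered ketone to be a poor product in energy, and it expected the hydroxy imine to be poorer than its amide tautomer. The forecaster concluded that the step would be strongly uphill. The forecaster inferred that the transition state would be late. It expected C2-C3 to be well stretched there, and it expected C2-C4 to be already fairly short. For the barrier the forecaster guessed a very high value.

We turn to the calculation, geometry before anything else. At the saddle point it gives lengths of 1.95 Å for C2-C4 and 1.58 Å for C3-O6 and 2.29 Å for C2-C3 and 1.69 Å for C4-O6 at the transition state.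

How far has each bond come in that one picture? We need a definition before we can ask: by bond order is meant the Wiberg bond order in the IAO basis, by charge the IAO charge, at B3LYP-D3(BJ)/def2-SVP on the data set's geometries. For the two forming bonds the calculation gives C2-C4 with a bond order of 0.37 at the transition state and C3-O6 with a bond order of 0.66. For the two breaking bonds it gives C2-C3 with a bond order of 0.30 and C4-O6 with a bond order of 0.52. Expressed as shares of the change between reactant and product: C2-C3 has made 71% of its change in bond order, and C2-C4 has made 38% of its change in bond order. For the two bonds to oxygen: C3-O6 has made 62% of its change in bond order, and C4-O6 has made 52% of its change in bond order. On the two bonds at the methylene carbon: at the transition state, C2-C3 is further along than C2-C4. Over the whole ring, on average the four forming and breaking bonds stand at 56% of their change in bond order at the transition state. The calculation also gives a synchronicity of 0.87 at the transition state.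

The charges around the ring belong on the board too. The calculation gives C2 with a charge of -0.45 e at the transition state and C4 with a charge of 0.47 e. On the other two corners it gives C3 with a charge of 0.18 e and O6 with a charge of -0.41 e.

Now we need energies, and a convention for them: energies are given in electronic energy at B3LYP-D3/TZVP in the gas phase, unless something else is named, and a barrier is counted from the reactant as the data set optimised it on its own. The energies are the RGD1 data set's own, at B3LYP-D3/TZVP; the set assigned the saddle point to this reaction with a trained classifier and reports no path followed from it at a DFT level; bond orders and charges are ours, at B3LYP-D3(BJ)/def2-SVP on the data set's geometries. For the forward step the calculation gives a 107.2 kcal/mol barrier in electronic energy at B3LYP-D3/TZVP in the gas phase (above the reactant as the data set optimised it on its own). Between the two sides it gives a reaction energy of 56.4 kcal/mol in electronic energy at B3LYP-D3/TZVP in the gas phase (between the molecules of the two sides, each as the data set optimised it on its own). For the way back it gives a reverse barrier of 50.8 kcal/mol in electronic energy at B3LYP-D3/TZVP in the gas phase (above the separate products, each as the data set optimised it on its own).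

That leaves the verdicts, which we take guess by guess. On the height of the climb: the blind forecast of 85.0 kcal/mol for the barrier in electronic energy at B3LYP-D3/TZVP in the gas phase (above the reactant as the data set optimised it on its own) came out 22.2 kcal/mol too low. On where the saddle point stands between the two sides: the blind forecast that the transition state would be late does not hold: the saddle point is central. On the forming carbon-carbon bond: the blind forecast of 2.00 Å for C2-C4 at the transition state came out 0.05 Å too long, which counts as a hit. On the breaking carbon-carbon bond: the forecast of 2.15 Å for C2-C3 came out 0.14 Å too short, which counts as a hit.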